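Let us put the isobutyl reaction on the board: `CC[N+:7](=[CH2:6])[O-:5].CC(C)C[C:1]#[CH:8]>>CC[N:7]1[CH2:6][C:1](CC(C)C)=[CH:8][O:5]1`. On the left stands the nitrone `CC[N+:7](=[CH2:6])[O-:5]`, with an ethyl group on N7, two hydrogens on C6 and the oxygen O5 on N7. On the right stands the alkyne `CC(C)C[C:1]#[CH:8]`, where C8 carries a hydrogen and C1 carries the isobutyl group. The second member keeps that nitrone and takes the alkyne `COC(OC)[C:1]#[CH:8]`, where C1 carries a dimethoxymethyl group. The one change sits directly on C1, a reacting atom. C6-C1 forms at that carbon, O5-C8 forms at the terminal carbon, and the drawn product is a five-membered ring.

What would we look for from the structures alone? The forecaster reasoned that the filled orbital of the nitrone would reach into the empty orbital of the alkyne. The isobutyl group should release a little electron density and leave that orbital alone. The two oxygens of the dimethoxymethyl group should pull electron density inductively and lower that orbital. That should help the new bond to C1 form. The forecaster judged that the branching near C1 would cost little. The forecaster concluded that the dimethoxymethyl member would have the lower barrier, and it guessed a gap as well.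

Unless the sentence names something else, read every energy as electronic energy at ωB97M-V/def2-TZVP on geometries from B3LYP-D3(BJ)/def2-SVP in the gas phase and every barrier as measured from the separated molecules. The blind forecast that the dimethoxymethyl member would have the lower barrier holds: the barrier in electronic energy above the separated molecules at ωB97M-V/def2-TZVP//B3LYP-D3(BJ)/def2-SVP in the gas phase for the isobutyl member, 15.6 kcal/mol, is higher than that for the dimethoxymethyl member, 10.7 kcal/mol. As for the size of the gap, the blind forecast of 1.3 kcal/mol for the gap by which the dimethoxymethyl member would lie below the other, both barriers taken in electronic energy above the separated molecules at ωB97M-V/def2-TZVP//B3LYP-D3(BJ)/def2-SVP in the gas phase, came out 3.6 kcal/mol too small. Set side by side in the calculation, the barrier in electronic energy above the separated molecules at ωB97M-V/def2-TZVP//B3LYP-D3(BJ)/def2-SVP in the gas phase of the isobutyl member lies 4.9 kcal/mol above that of the dimethoxymethyl member.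

We go on to the two transition states, and we need one convention for that. By bond order is meant the Wiberg bond order in the IAO basis, at B3LYP-D3(BJ)/def2-SVP. Where do they stand on the path? The transition state is early in both members. The change sits on C1, and the bond to ask about next is C6-C1, with O5-C8 beside it. C6-C1 and O5-C8 are about equally far along at the transition state of the dimethoxymethyl member. For the progress of these forming bonds across the pair, the two members are about the same in the mean share of their change in bond order that the two forming bonds have made, the share of its change in bond order that C6-C1 has made, the share of its change in bond order that O5-C8 has made and the synchronicity, all at the transition state.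

Where does the step end? The drawn products are `CCN1CC(CC(C)C)=CO1` and `CCN1CC(C(OC)OC)=CO1`. The reaction energy in electronic energy between the separate, relaxed molecules of the two sides at ωB97M-V/def2-TZVP//B3LYP-D3(BJ)/def2-SVP in the gas phase for the dimethoxymethyl member, -52.2 kcal/mol, is lower than that for the isobutyl member, -48.5 kcal/mol.

We close on the two barriers once again: the barrier in electronic energy above the separated molecules at B3LYP-D3(BJ)/def2-SVP in the gas phase for the dimethoxymethyl member, 4.8 kcal/mol, is lower than that for the isobutyl member, 10.5 kcal/mol.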